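Drawn in full, the step is `C=[CH:5]C.C[C:8](=O)[O:1]O>>C=[C:5](C)[C:8](C)=O.O[OH:1]`, with a methylene end and a methyl group on C5, and a methyl group and a carbonyl oxygen on C8. In this step, as in every member of its class, a carbon-carbon bond forms, a hydrogen-oxygen bond forms, a carbon-hydrogen bond breaks and a carbon-oxygen bond breaks; the members are steps that start from two molecules, all from a public data set and recomputed here. In the steps of one class the same bonds change and the same ones share an atom; the members have at most 10 non-hydrogen atoms. One partner is propene, `C=[CH:5]C`, in which C5 is the central alkene carbon and H5 is the hydrogen on it. The other partner is peracetic acid, `C[C:8](=O)[O:1]O`, in which C8 is the carbonyl carbon, O1 is the peroxide oxygen singly bonded to it, and the outer peroxide oxygen carries the acid's hydrogen. Both molecules are neutral as drawn, and no atom in either bears a formal charge. The bond C5-H5 is a bond to a vinylic hydrogen, and C8-O1 is the acyl-oxygen bond on the carbonyl side of the peroxide link. In the same step H5 and C8 exchange partners: C5-H5 breaks and O1-H5 forms, while C8-O1 breaks and C8-C5 forms. At the saddle point C5, H5, O1 and C8 make up a ring of four atoms. New on the product side are a ketone, `C=[C:5](C)[C:8](C)=O`, in which C5 bears the acetyl group in the place of H5, and hydrogen peroxide, `O[OH:1]`, in which O1 bears the former H5.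

The two barriers told here count from the separated molecules; in this class two molecules meet at the saddle point; all at B3LYP-D3(BJ)/def2-SVP, geometries and harmonic frequencies too, as ideal gases at 298.15 K and 1 atm each. A free energy of activation holds more than the electronic barrier: the changes in zero-point energy and thermal enthalpy, and the entropy change times minus the temperature. This step has an electronic barrier of 66.9 kcal/mol; in free energy it stands at 75.4 kcal/mol: a correction of +8.5 kcal/mol. The entropy term alone comes to +11.5 kcal/mol: at the saddle point two molecules move as one unit, and free motion has turned into vibration. In the 71 steps counted for this class the median correction is +8.2 kcal/mol, four in five from +6.4 kcal/mol to +9.4 kcal/mol; this step's correction lies inside that range. The rule to carry over: electronic barrier plus 8.2 kcal/mol gives the barrier in free energy, within 1.8 kcal/mol for at least four in five counted steps. The rule's answer for this step is 75.1 kcal/mol, the calculated barrier 75.4 kcal/mol; they part by 0.3 kcal/mol: inside the margin. On the same geometries the more reliable ωB97M-V/def2-TZVP gives this step an electronic barrier of 74.4 kcal/mol.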